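`c1coc([CH2:3][OH:1])n1.COC[CH:9]=[O:4]>>c1coc([CH:3]=[O:1])n1.COC[CH2:9][OH:4]`

`Brc1ccc([CH2:3][OH:1])cc1.COC[CH:9]=[O:4]>>Brc1ccc([CH:3]=[O:1])cc1.COC[CH2:9][OH:4]`

The two reactions drawn here belong to one class: read from left to right, each is an uncatalysed transfer of two hydrogens from an alcohol to a carbonyl group.

Both reactions share the carbonyl partner, methoxyacetaldehyde, whose aldehyde carbon C9 is double-bonded to O4 and carries a methoxymethyl group. Both also share the reacting unit of the alcohol: a primary carbon C3 bonded to O1, with H1 on O1 and H3 on C3. In each reaction two bonds form and two break. H3-C9 forms and H3-C3 breaks, which passes H3 from C3 to C9; H1-O4 forms and O1-H1 breaks, which passes H1 from O1 to O4. C3-O1 rises to a double bond, and C9-O4 drops to a single bond. The one group that is changed sits directly on C3, an atom that loses its bond to H3. The oxazol-2-yl member has there a five-membered ring holding one oxygen and one nitrogen, attached through the ring carbon between those two atoms. The 4-bromophenyl member has there a six-membered carbon ring with bromine opposite the point of attachment. The products of each member are an aldehyde with C3 as its carbonyl carbon, still bearing the changed group, and methoxyethanol, in which C9 bears the former H3 and O4 bears the former H1.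

For either member a barrier is the height above the separated molecules; no lower barrier is named where the two lie within 1.0 kcal/mol; the energies in both media rest on the geometries optimised in the gas phase; the kind of energy and the level stay the same throughout: electronic energy, at B3LYP-D3(BJ)/def2-SVP.

In the gas phase the calculation gives 17.6 kcal/mol for the oxazol-2-yl member and 12.4 kcal/mol for the 4-bromophenyl member: the two lie 5.2 kcal/mol apart, and the 4-bromophenyl member has the lower barrier.

In a conductor-like polarizable continuum model of toluene, the oxazol-2-yl member has a barrier of 18.5 kcal/mol and the 4-bromophenyl member one of 14.5 kcal/mol; between the two lies a gap of 4.0 kcal/mol, the 4-bromophenyl member being the lower.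

Between the gas phase and the conductor-like model of toluene the two barriers move by +0.9 kcal/mol (the oxazol-2-yl member) and +2.1 kcal/mol (the 4-bromophenyl member); the gap, the 4-bromophenyl member's barrier less the oxazol-2-yl member's, goes from -5.2 kcal/mol to -4.0 kcal/mol: a move of 1.2 kcal/mol.

For the 271 pairs counted in this class, which 267 reactions make up, a gap moves by 0.2 kcal/mol in the median where a barrier moves by 1.4 kcal/mol (sizes alone), and by 0.5 kcal/mol or less in eight pairs of ten; of the 163 pairs whose gap is called in the gas phase, the order in the conductor-like model of toluene is the same in 144, the reverse in none and too close to call in 19; the class's count takes in this pair too.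

If a further pair of this class is in question, carry the gap over from the gas phase to the conductor-like model of toluene unchanged and allow 0.5 kcal/mol, which covers eight cases of ten; a barrier by itself moves by 1.4 kcal/mol in the median, at least twice as far as a gap (0.2 kcal/mol); how true the continuum model is lies outside these numbers.

This pair's gap moves by 1.2 kcal/mol, beyond the allowance of 0.5 kcal/mol; the pair's order holds: the 4-bromophenyl member has the lower barrier in the gas phase and in the conductor-like model of toluene.

How often such an estimate holds was counted on some computed cases of the class; for further cases it may hold less often.

Outside that comparison, on the same geometries, the more reliable ωB97M-V/def2-TZVP gives gas-phase barriers of 28.2 kcal/mol for the oxazol-2-yl member and 22.1 kcal/mol for the 4-bromophenyl member.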